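From `C(NC(=O)c1[c:4]([O-:7])c2c(c(n1)N1CCN(C(C)=O)CC1)cccn2)c1ccc(F)cc1.C(=O)([CH2:1][Cl:5])NC>>c1c(ccc(CNC(=O)c2[c:4](c3ncccc3c(N3CCN(C(=O)C)CC3)n2)[O:7][CH2:1]C(=O)NC)c1)F.[Cl-:5]` the forecaster's first thought was that O7 should attack C1 from the back and that Cl5 should leave in one step. The change drawn is an SN2 attack on an alkyl halide by an aryloxide. On the left stand the substrate and the chloroacetamide. The substrate carries its negative charge on O7, which is bonded to C4 of a bicyclic ring with two ring nitrogens. A carboxamide sits on the ring carbon next to C4, and an acetylated piperazine sits elsewhere on the same ring. In the chloroacetamide, C1 bears Cl5 and stands next to the amide carbonyl. On the right, O7 bears C1 as an ether oxygen, and chloride stands apart. As drawn, O7-C1 forms and C1-Cl5 breaks.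

The forecaster reasoned that the charge on O7 spread into the ring and that the oxygen should be a weak attacker. It reasoned that the carbonyl next to C1 should help the substitution and that chloride should leave fairly well. The forecaster expected the electronic energy of the transition state to lie only a little above the separated molecules. It argued that joining two molecules into one should add an entropy penalty on top of that. The forecaster expected C1-Cl5 to be stretched past its normal length at the saddle point. It expected O7-C1 to be longer than a finished ether bond.

The neural network potential OrbMol v2 yielded the energies and geometries. Throughout, the scale is gas-phase free energy (298 K and 1 atm, low modes after Grimme), from the separated molecules, where nothing else is named. The step costs a 20.3 kcal/mol barrier. The blind guess of 15.0 kcal/mol for the barrier was 5.3 kcal/mol too low. For the overall balance of the two sides, the calculation finds a 9.5 kcal/mol reaction energy, between the separated, relaxed molecules of both sides. The path began from a single initial conformer.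

Now the geometry of the saddle point, where the computed structure has O7-C1-Cl5 at 170° at the transition state. For the bonds, GFN2-xTB yielded both the charges and the Wiberg bond orders. Take the new bond, where the calculation arrives at O7-C1 at 1.85 Å in the transition state. The forecast of 2.00 Å for O7-C1 turned out 0.15 Å too long. For comparison, the ether shows an O7-C1 distance of 1.43 Å at the product end. The saddle point carries a bond order of 0.47 for O7-C1 at the saddle and a bond order of 1.31 for C4-O7. On the chloride side, the computed structure has a bond order of 0.34 for C1-Cl5. The reactant shows C1-Cl5 at 1.78 Å at the start of the path, set against C1-Cl5 at 2.41 Å in the transition state. The forecast of 2.25 Å for C1-Cl5 lay 0.16 Å too short. The potential imitates ωB97M-V/def2-TZVPD. The uphill reaction energy belongs to the gas phase, where nothing solvates the small halide ion; in a polar solvent such an alkylation as a rule runs downhill.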